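`[C-:8]#[O+:1].[H]/N=[C:3](/C)[NH:7][CH:5]=[CH2:2]`

Two bonds have to form, C8-C3 and C2-C8, and one has to break, C3-N7. In `[H]/N=[C:3](/C)[NH:7][CH:5]=[CH2:2]`, N7 links C3 to C5, and C5 carries a double bond to C2. The carbon of carbon monoxide `[C-:8]#[O+:1]`, C8, ends up joined to both C3 and C2 in the product `[H]/N=[C:3](/C)[C:8](=[O:1])[CH2:2]/[CH:5]=[N:7]/[H]`. C5-N7 rises to a double bond and C2-C5 drops to a single bond. C8-O1, drawn triple in carbon monoxide, is drawn double in the product.

Where do the structures for this step come from? The saddle point and the minima on both sides were optimised at B3LYP-D3(BJ)/def2-SVP in the gas phase. At that saddle point, five of the six labelled atoms form a ring, and a bond that changes lies outside it. Each further level named below is a single point on those structures. Two things remain open: how high is the barrier at the level of the geometry, and how far does that number differ from level to level?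

The height comes first. Here, energies are given in electronic energy at B3LYP-D3(BJ)/def2-SVP in the gas phase, unless something else is named, and a barrier is counted from the separated molecules. The step faces a barrier in electronic energy above the separated molecules at B3LYP-D3(BJ)/def2-SVP in the gas phase that comes to 48.7 kcal/mol.

What does B3LYP/def2-SVP, with its basis set unchanged, give for the step? The calculation arrives at a barrier in electronic energy above the separated molecules at B3LYP/def2-SVP//B3LYP-D3(BJ)/def2-SVP in the gas phase that comes to 53.2 kcal/mol. Going from B3LYP-D3(BJ)/def2-SVP to B3LYP/def2-SVP//B3LYP-D3(BJ)/def2-SVP, in electronic energy in the gas phase, raises the barrier, counted from the separated molecules, by 4.6 kcal/mol.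

Where does the barrier stand at M06-2X/def2-TZVP, which has another functional and another basis set? Single-point energies on those structures yield a barrier in electronic energy above the separated molecules at M06-2X/def2-TZVP//B3LYP-D3(BJ)/def2-SVP in the gas phase that comes to 55.6 kcal/mol. Going from B3LYP-D3(BJ)/def2-SVP to M06-2X/def2-TZVP//B3LYP-D3(BJ)/def2-SVP, in electronic energy in the gas phase, raises the barrier, counted from the separated molecules, by 6.9 kcal/mol.

One level remains: what does ωB97M-V/def2-TZVP give? The step now shows a barrier in electronic energy above the separated molecules at ωB97M-V/def2-TZVP//B3LYP-D3(BJ)/def2-SVP in the gas phase that comes to 56.4 kcal/mol. Going from B3LYP-D3(BJ)/def2-SVP to ωB97M-V/def2-TZVP//B3LYP-D3(BJ)/def2-SVP, in electronic energy in the gas phase, raises the barrier, counted from the separated molecules, by 7.7 kcal/mol.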